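`CC[C:3]1=[CH:7][CH:5]=[CH:2]C1.O=C[CH:8]=[CH2:4]`

Notes to self. The ring in which everything happens runs C3, C7, C5, C2, C8, C4: six reacting atoms closed into a ring at the saddle point. Four of them come from the diene `CCC1=CC=CC1`, two from the alkene end of `C=CC=O`. With labels, the whole thing is `CC[C:3]1=[CH:7][CH:5]=[CH:2]C1.O=C[CH:8]=[CH2:4]>>CC[C@@:3]12C[C@@H:2]([CH:5]=[CH:7]1)[C@@H:8](C=O)[CH2:4]2`.

Reading the bonds off the drawings. C3-C4 forms and C2-C8 forms; these are the two new bonds. C3-C7 drops to a single bond, C5-C2 drops to a single bond, and C4-C8 drops to a single bond. C7-C5 rises to a double bond. C3 carries the ethyl group and C8 carries the aldehyde group, so in the product `CC[C@:3]12[CH:7]=[CH:5][C@H:2](C1)[C@@H:8](C=O)[CH2:4]2` the ethyl group stands on a bridgehead carbon, and the aldehyde-bearing carbon is bonded to the other bridgehead, C2. The shape found for the transition state is endo, with the enal s-cis.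

The saddle point and the minima on both sides were optimised at B3LYP-D3(BJ)/def2-SVP in the gas phase. The other two levels are single points on those same structures, nothing reoptimised. Questions to keep in mind when I quote a barrier for this step. How high is it at the level of the geometries? What do the two other levels give for the same saddle point? By how much does each differ from the first?

Convention for these notes: what follows is electronic energy at B3LYP-D3(BJ)/def2-SVP in the gas phase wherever nothing else is named, with each barrier counted from the separated molecules.

Barriers: on the geometries optimised at B3LYP-D3(BJ)/def2-SVP, the saddle point's and those of the minima on both sides, the barrier in electronic energy above the separated molecules in the gas phase comes to 6.7 kcal/mol at B3LYP-D3(BJ)/def2-SVP, 10.8 kcal/mol at B3LYP-D3(BJ)/def2-TZVP and 12.3 kcal/mol at ωB97X-D/6-311+G(d,p).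

Reaction energies, in the same order of levels. The geometry's own level yields a reaction energy of -25.6 kcal/mol in electronic energy between the separate, relaxed molecules of the two sides at B3LYP-D3(BJ)/def2-SVP in the gas phase. Keeping this functional name and taking the second basis set, I get a reaction energy of -18.3 kcal/mol in electronic energy between the separate, relaxed molecules of the two sides at B3LYP-D3(BJ)/def2-TZVP//B3LYP-D3(BJ)/def2-SVP in the gas phase. The third level comes out with a reaction energy of -28.4 kcal/mol in electronic energy between the separate, relaxed molecules of the two sides at ωB97X-D/6-311+G(d,p)//B3LYP-D3(BJ)/def2-SVP in the gas phase.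

Now the shifts of the barrier against the geometry's own level, which is what I need whenever I compare quoted numbers for this step. For the second level, in electronic energy in the gas phase, the change from B3LYP-D3(BJ)/def2-SVP to B3LYP-D3(BJ)/def2-TZVP//B3LYP-D3(BJ)/def2-SVP raises the barrier, counted from the separated molecules, by 4.1 kcal/mol. For the third, in electronic energy in the gas phase, the change from B3LYP-D3(BJ)/def2-SVP to ωB97X-D/6-311+G(d,p)//B3LYP-D3(BJ)/def2-SVP raises the barrier, counted from the separated molecules, by 5.6 kcal/mol.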